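`[C@H:6](N1CCN(C(c2cc(F)cnc2Cl)=O)CC1)([C:4]([NH:1][c:3]1cnc(c[cH:5]1)OCC(F)(F)F)=[O:7])c1ccccc1`

C4-N1 is the bond I watch. Here is the whole molecule: `[C@H:6](N1CCN(C(c2cc(F)cnc2Cl)=O)CC1)([C:4]([NH:1][c:3]1cnc(c[cH:5]1)OCC(F)(F)F)=[O:7])c1ccccc1`. The motion is a rotation about the carbon-nitrogen bond in an N-aryl amide. I read the nitrogen end first. N1 carries H1 and C3. C3 belongs to a pyridine ring, with C5 as its neighbour and a trifluoroethoxy group on the opposite ring carbon. Now the carbonyl end. C4 carries O7 and C6. C6 holds a phenyl ring and a piperazine ring, and the far nitrogen of that piperazine bears a chlorofluoropyridine carbonyl group. A neural network potential named OrbMol v2 produced both geometries and energies. The drawing leaves me questions. Which group faces O7 at each end? How far does C4-N1 stretch on the way? Does N1 stay in one plane? Does the carbonyl feel the turn? Does the pyridine ring stand still? What does the whole motion cost? I take the sides first. Before the turn C3 stands on the side of O7, and after the turn H1 does. At the saddle point C3 and H1 straddle the carbonyl plane and lean toward O7. I follow the angles. The torsion angle O7-C4-N1-H1 passes from about 180° before the turn to 72° in the transition state and to about -5° after the turn. The torsion angle O7-C4-N1-C3 reads -57° in the transition structure, against about 0° before the turn and about -165° after the turn. Now the axis itself. C4-N1 stands at 1.44 Å at the saddle, against 1.36 Å before the turn and 1.38 Å after the turn. At the transition state the total of the bond angles around N1 comes to about 340°; it is 360° before the turn and 357° after the turn. I look at the carbonyl end. Before the turn C4-O7 is 1.21 Å, at the saddle point 1.20 Å, after the turn 1.21 Å. C4-C6 passes from 1.54 Å through 1.52 Å at the transition state to 1.54 Å. Then I look at the ring on N1. The twist about N1-C3 (zero when flat) reads about 45° in the transition state, against about 15° before the turn and about 55° after the turn. The group joined through N1-C3 turns as well. The potential stands in for ωB97M-V/def2-TZVPD. I come to the energies last. The measure is gas-phase electronic energy, from the first minimum, unless noted. The path climbs to a saddle point 16.2 kcal/mol above the start in electronic energy. The second minimum sits 3.5 kcal/mol above the first in electronic energy. From that second minimum I pay 12.7 kcal/mol in electronic energy for the reverse step. In free energy at 298 K the end lies at 4.5 kcal/mol against the start. The turn carries a free energy barrier of 16.3 kcal/mol at 298 K (low modes treated after Grimme). The path was traced from a single initial conformer. My walk stays with these three points on one path. Just one of the two ways over the top was followed.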